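Student: How much does the barrier of this step depend on the calculation behind it, and what do I allow for on a next step like it?

Tutor: Start with the groups on the reacting atoms, in the reaction as drawn: `C[C:4]1=[CH:3][CH:9]=[CH:2]C1.FC(F)(F)[CH:6]=[O:7]>>C[C@@:4]12C[C@@H:2]([CH:9]=[CH:3]1)[C@H:6](C(F)(F)F)[O:7]2`. The step drawn here, read from left to right, is a hetero-Diels-Alder reaction of a diene with a heterodienophile.

The diene is `C[C:4]1=[CH:3][CH:9]=[CH:2]C1`, a five-membered carbon ring. Its labelled atoms run C4, C3, C9, C2, and one unlabelled ring methylene links C2 back to C4. The double bonds are C3-C4 and C2-C9, and C9-C3 is the single bond between them. C4 carries a methyl group and the ring methylene, with no hydrogen. C2 carries one hydrogen and the ring methylene. C3 and C9 each carry one hydrogen.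

The heterodienophile is `[O:7]=[CH:6]C(F)(F)F`, an aldehyde. C6 is double-bonded to O7 and carries one hydrogen and a trifluoromethyl group.

Two bonds form. C2-C6 forms between the diene end that bears a hydrogen and the aldehyde carbon. C4-O7 forms between the diene end that bears the methyl group and the aldehyde oxygen. C6-O7 drops to a single bond. C3-C4 drops to a single bond, and C2-C9 does as well. C9-C3 rises to a double bond. At the saddle point the reacting atoms form a ring of six atoms, and this transition state is the exo one.

The product, `C[C@:4]12[CH:3]=[CH:9][C@H:2](C1)[C@H:6](C(F)(F)F)[O:7]2`, has a new six-membered ring of C2, C6, O7, C4, C3 and C9, and the old ring methylene now bridges C2 and C4. C4 now bears O7 beside its methyl group, and C6 bears C2 beside its hydrogen and its trifluoromethyl group.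

Barriers from the separated molecules, in electronic energy, in the gas phase, on geometries optimised at B3LYP-D3(BJ)/def2-SVP. The barrier of this step: 4.1 kcal/mol at B3LYP-D3(BJ)/def2-SVP; 8.6 kcal/mol at B3LYP-D3(BJ)/def2-TZVP; the move, +4.5 kcal/mol. That move has a median of +3.9 kcal/mol in its class (638 steps computed alike) and runs from +3.0 kcal/mol to +4.9 kcal/mol in eight of ten: this step lies inside that span. What to allow for on a next step of this class computed alike: 1.0 kcal/mol around the barrier at B3LYP-D3(BJ)/def2-SVP with the class's median added, as in eight of ten or more of these steps. Tried on this step: 8.0 kcal/mol expected, 8.6 kcal/mol found at B3LYP-D3(BJ)/def2-TZVP: off by 0.6 kcal/mol, inside the allowance.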